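`C/[C:1](N)=[C:5](\[C:7](N)=C/N)[NH2:8]`

Notes on a carbon shift, for later use. C1 carries a methyl group and an amino group and is double-bonded to C5. C5 carries the amino group N8 and is single-bonded to C7. C7 carries an amino group of its own and is double-bonded to a carbon that bears a further amino group.

The reaction as drawn: `C/[C:1](N)=[C:5](\[C:7](N)=C/N)[NH2:8]>>C[C:1](N)([C-:5]=[NH2+:8])/[C:7](N)=C\N`

Reading across the arrow, C7 leaves C5 and ends up on C1. So C7-C1 forms and C5-C7 breaks. C5-N8 rises to a double bond, and C5-C1 drops to a single bond. C7 keeps its amino group and its double bond to the carbon with the further amino group. C1 keeps its methyl and amino groups and now holds four groups in all: those two, C5 and C7. The reactant as drawn has no formal charges; the right-hand structure has a formal negative charge on C5 and a formal positive charge on N8. At the transition state C1, C5 and C7 form a ring of three atoms, and C5-N8 lies outside it.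

Open questions. How high is the barrier of this shift? Where along the path does the transition state lie? In how many stages does the path run? Do the two bonds at C7 change together or one after the other?

Conventions for what comes next: unless something else is named, an energy here is an electronic energy at B3LYP-D3(BJ)/def2-SVP in the gas phase, and a barrier is counted from the minimum at the reactant end of the path. Also, the bond orders are of Wiberg's kind, in the IAO basis.

Start with the two distances from C7, to C1 and to C5. At 1% of the stretch of the path in which the bonds change the electronic energy at B3LYP-D3(BJ)/def2-SVP in the gas phase is 31.7 kcal/mol above the minimum at the reactant end of the path, with C7-C1 at 2.27 Å (bond order 0.06), C5-C7 at 1.51 Å (0.97).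

Next, the top of the climb. The transition state comes at 57% of the stretch of the path in which the bonds change, and judged by how far the bond changes have come, the transition state is central. As for its overall form, the path runs in one stage. This shift carries a barrier in electronic energy above the minimum at the reactant end of the path at B3LYP-D3(BJ)/def2-SVP in the gas phase that comes to 55.0 kcal/mol. Next to it comes a barrier in electronic energy above the minimum at the reactant end of the path at ωB97M-V/def2-TZVP//B3LYP-D3(BJ)/def2-SVP in the gas phase that comes to 55.3 kcal/mol.

Now the pair of bonds at C7, each taken by its own progress: C7-C1 reaches half of its change at 49% of the stretch of the path in which the bonds change, and C5-C7 reaches half of its change at 61% of that stretch. At the saddle point itself the picture for this pair is plain: at the transition state, C7-C1 is further along than C5-C7.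

Past the saddle point, look at the same two distances once more, with C7 between its old and its new partner. At 74% of the stretch of the path in which the bonds change the electronic energy at B3LYP-D3(BJ)/def2-SVP in the gas phase is 49.1 kcal/mol above the minimum at the reactant end of the path, with C7-C1 at 1.60 Å (bond order 0.82), C5-C7 at 1.98 Å (0.26).

The point at 74% of that stretch is not the path's end: its energy stands 15.5 kcal/mol above the minimum at the product end of the path. The calculation gives a reaction energy of 33.6 kcal/mol in electronic energy between the minima at the two ends of the path at B3LYP-D3(BJ)/def2-SVP in the gas phase.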